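What sits on the reacting atoms? The step as drawn is `CC(=O)[N-:9]/[N+:5](C)=[N:3]/C.C[Se][CH:4]=[CH2:6]>>C[Se][C@@H:4]1[N:9](C(C)=O)[N:5](C)[N:3](C)[CH2:6]1`. On the three-nitrogen chain, N9 carries the acetyl group and the formal negative charge, N5 carries a methyl group and the formal positive charge, and N3 carries a methyl group. On the alkene, C4 carries the methylseleno group and C6 is a bare methylene end. As drawn, from left to right, this step is a 1,3-dipolar cycloaddition of an azimine to an alkene.

What must change? N3-C6 and N9-C4 form, while N3-N5 and C6-C4 each drop to a single bond. The product ring holds five atoms, three nitrogens and two carbons.

What could be expected from the structures alone? The forecaster reasoned that the acetyl group would lower the frontier orbital energies of the dipole, and that the alkene would act as the donor partner. It reasoned that the same group would delocalize the charge needed for bonding, and that this should add to the barrier. The forecaster reasoned that two new sigma bonds would replace two pi bonds. It expected the charge-separated azimine to release energy on collapsing into a saturated ring. It thought that lone-pair repulsion in that ring would temper the gain. The forecaster expected a clearly exothermic step.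

Before any number, what does a barrier mean here? What follows is electronic energy at ωB97M-V/def2-TZVP on geometries from B3LYP-D3(BJ)/def2-SVP in the gas phase wherever nothing else is named, with each barrier counted from the separated molecules. How high is the saddle point on that count? The calculation gives an 8.9 kcal/mol barrier in electronic energy above the separated molecules at ωB97M-V/def2-TZVP//B3LYP-D3(BJ)/def2-SVP in the gas phase. The blind forecast of 17.0 kcal/mol for the barrier in electronic energy above the separated molecules at ωB97M-V/def2-TZVP//B3LYP-D3(BJ)/def2-SVP in the gas phase came out 8.1 kcal/mol too high.

What happens once the nuclei are allowed to vibrate? Zero-point energy is the vibrational energy that a molecule keeps even at absolute zero. That correction yields a 10.3 kcal/mol barrier in electronic energy with zero-point energy above the separated molecules at ωB97M-V/def2-TZVP//B3LYP-D3(BJ)/def2-SVP in the gas phase. Next comes a 9.7 kcal/mol barrier in enthalpy above the separated molecules at ωB97M-V/def2-TZVP//B3LYP-D3(BJ)/def2-SVP in the gas phase.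

Free energy is the next question. The harmonic treatment brings a 23.6 kcal/mol barrier in free energy (harmonic, 1 atm) above the separated molecules at ωB97M-V/def2-TZVP//B3LYP-D3(BJ)/def2-SVP in the gas phase. A separate treatment of the low modes brings a 24.2 kcal/mol barrier in free energy (low modes after Grimme, 1 atm) above the separated molecules at ωB97M-V/def2-TZVP//B3LYP-D3(BJ)/def2-SVP in the gas phase. Does the standard state matter? The harmonic case then comes to a 21.7 kcal/mol barrier in free energy (harmonic, 1 M) above the separated molecules at ωB97M-V/def2-TZVP//B3LYP-D3(BJ)/def2-SVP in the gas phase. The low-mode case comes to a 22.3 kcal/mol barrier in free energy (low modes after Grimme, 1 M) above the separated molecules at ωB97M-V/def2-TZVP//B3LYP-D3(BJ)/def2-SVP in the gas phase.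

From where should the count start? The two partners can also meet in a complex, and from that minimum the calculation has a 15.9 kcal/mol barrier in electronic energy above the complex of the two partners at ωB97M-V/def2-TZVP//B3LYP-D3(BJ)/def2-SVP in the gas phase. Its low-mode counterpart is an 18.3 kcal/mol barrier in free energy (low modes after Grimme, 1 atm) above the complex of the two partners at ωB97M-V/def2-TZVP//B3LYP-D3(BJ)/def2-SVP in the gas phase.

Where does the step lead? The step has a reaction energy of -46.8 kcal/mol in electronic energy between the separate, relaxed molecules of the two sides at ωB97M-V/def2-TZVP//B3LYP-D3(BJ)/def2-SVP in the gas phase. The blind forecast of -36.0 kcal/mol for the reaction energy in electronic energy between the separate, relaxed molecules of the two sides at ωB97M-V/def2-TZVP//B3LYP-D3(BJ)/def2-SVP in the gas phase came out 10.8 kcal/mol too high. The step also has a reaction energy of -39.8 kcal/mol in electronic energy between the minima at the two ends of the path at ωB97M-V/def2-TZVP//B3LYP-D3(BJ)/def2-SVP in the gas phase. A further value is a reaction energy of -34.8 kcal/mol in electronic energy between the minima at the two ends of the path at B3LYP-D3(BJ)/def2-SVP in the gas phase.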